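Let us start from what is on the board. The diene is `[CH2:8]=[CH:4][C:6](=[CH2:9])C=O`: its two methylene ends are C8 and C9, C4 carries a hydrogen, and C6 carries a formyl group. Facing it is an aldehyde, either `[O:5]=[CH:2]c1ccccc1Cl` or `CC(=O)OC[CH:2]=[O:5]`, and its reacting atoms are C2 and O5. For the 2-chlorophenyl member the reaction as drawn is `O=C[C:6]([CH:4]=[CH2:8])=[CH2:9].Clc1ccccc1[CH:2]=[O:5]>>O=C[C:6]1=[CH:4][CH2:8][C@@H:2](c2ccccc2Cl)[O:5][CH2:9]1`. Two bonds form, C8-C2 and C9-O5, and a six-membered ring closes. In the drawn product, C4-C6 rises to a double bond, while C2-O5, C4-C8 and C6-C9 each drop to a single bond.

The one thing we change is the group on C2, which is 2-chlorophenyl in one member and acetoxymethyl in the other. This group sits directly on an atom that gains a bond, and O5, the other atom that gains one, is its next neighbour but one. What does the swap do to the barrier? What happens to each new bond at the transition state?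

Let us fix our terms for energies: energies are given in electronic energy at ωB97M-V/def2-TZVP//B3LYP-D3(BJ)/def2-SVP in the gas phase and a barrier is counted from the separated molecules, unless something else is named. Going from the 2-chlorophenyl member to the acetoxymethyl member raises the barrier in electronic energy above the separated molecules at ωB97M-V/def2-TZVP//B3LYP-D3(BJ)/def2-SVP in the gas phase by 1.1 kcal/mol, from 19.0 kcal/mol to 20.1 kcal/mol.

We also need a convention for the bonds: by bond order is meant the Wiberg bond order in the IAO basis, by charge the IAO charge, at B3LYP-D3(BJ)/def2-SVP. Now we stand at each transition state in turn. The varied group stands on C2, and C8-C2 is the new bond that reaches that very atom. How long is it in each member? C8-C2 at the transition state of the acetoxymethyl member, 2.10 Å, is shorter than that bond at the transition state of the 2-chlorophenyl member, 2.18 Å.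

Next we step across C2 to O5 and its new bond to C9. C9-O5 at the transition state of the acetoxymethyl member, 1.96 Å, is longer than that bond at the transition state of the 2-chlorophenyl member, 1.85 Å.

How do the two new bonds compare within the acetoxymethyl member? C8-C2 and C9-O5 are about equally far along at the transition state of the acetoxymethyl member. Where on the path do we stand? The transition state is central in both members.

Now we look at the four atoms that take part in the new bonds. The two members are about the same in the charge on C8, the charge on C9, the charge on C2 and the charge on O5, all at the transition state.

Where does the step end? The reaction energy in electronic energy between the separate, relaxed molecules of the two sides at ωB97M-V/def2-TZVP//B3LYP-D3(BJ)/def2-SVP in the gas phase for the acetoxymethyl member, -32.3 kcal/mol, is lower than that for the 2-chlorophenyl member, -30.5 kcal/mol.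

Let us put up the barriers from the geometry calculation beside the earlier pair: the barrier in electronic energy above the separated molecules at B3LYP-D3(BJ)/def2-SVP in the gas phase for the 2-chlorophenyl member, 13.5 kcal/mol, is lower than that for the acetoxymethyl member, 14.7 kcal/mol.

Which distance at the transition state goes with the barrier in this pair?

In this pair the lower barrier in electronic energy above the separated molecules at ωB97M-V/def2-TZVP//B3LYP-D3(BJ)/def2-SVP in the gas phase goes with the shorter C9-O5 distance at the transition state.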